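On the five-membered carbocycle of the reactant in `CO[B:1](OC)[C@H:3]1[CH:4]=[CH:8][CH:2]=[C:6]1c1cccnc1>>CO[B:1](OC)[C@@:6]1(c2cccnc2)[CH:3]=[CH:4][CH:8]=[CH:2]1`, two groups stand on neighbouring carbons: the boron atom B1, which carries two methoxy groups, is bonded to C3, and a pyridine ring is bonded to C6 through the ring position meta to its nitrogen. The step drawn here, read from left to right, is a [1,5]-sigmatropic shift of a boryl group around a cyclopentadiene ring. C3 is the one saturated ring carbon, and it bears one hydrogen besides B1; its ring neighbours are C4 and C6. C6 bears no hydrogen, and C4, C8 and C2 bear one each. The ring is a cyclopentadiene as drawn, with double bonds C8-C4 and C6-C2 joined through the single bond C2-C8. B1 is three-coordinate, bonded to two oxygen atoms and one carbon, and no atom carries a formal charge. In the step, B1-C3 breaks and B1-C6 forms, so the boron atom passes to the neighbouring ring carbon. C3-C4 rises to a double bond, and C2-C8 rises to a double bond. C6-C2 drops to a single bond, and C8-C4 drops to a single bond. What is new in the product `CO[B:1](OC)[C:6]1(c2cccnc2)[CH:3]=[CH:4][CH:8]=[CH:2]1` is a saturated ring carbon C6 that bears both B1 and the pyridine ring, beside C3, now a doubly bonded ring carbon with its one hydrogen. The geometries come from B3LYP-D3(BJ)/def2-SVP; the barriers, electronic energies in the gas phase, count from the reactant at its lowest located minimum. This step's barrier reads 19.6 kcal/mol at B3LYP-D3(BJ)/def2-SVP and 18.4 kcal/mol at ωB97M-V/def2-TZVP, a move by -1.2 kcal/mol. Its class, 61 steps computed alike, has a median of -1.1 kcal/mol for that change, with eight of ten from -2.2 kcal/mol to -0.4 kcal/mol: this step lies inside that span. For a next step of this class computed alike, add the class's median to its barrier at B3LYP-D3(BJ)/def2-SVP and allow 1.1 kcal/mol either way for the barrier at ωB97M-V/def2-TZVP: in the class itself that held for eight of ten or more of the steps. For this step the sum of 19.6 kcal/mol and the median is 18.5 kcal/mol; the barrier at ωB97M-V/def2-TZVP is 18.4 kcal/mol, 0.1 kcal/mol away, within the allowance; without the median the distance is 1.2 kcal/mol. This step is one of the 61 steps counted.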